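In `C=C/[CH:2]=[N+:5](/C)[CH2-:7].CC[C:8]#[CH:1]>>C=C[C@H:2]1[N:5](C)[CH2:7][C:8](CC)=[CH:1]1`, C2 of `C=C/[CH:2]=[N+:5](\[CH2-:7])C` carries a vinyl group and one hydrogen, and N5, bonded to it, carries a methyl group; in `[CH:1]#[C:8]CC`, the inner alkyne carbon C8 carries an ethyl group and the terminal carbon C1 carries one hydrogen. The step drawn here, read from left to right, is a 1,3-dipolar cycloaddition of an azomethine ylide to an alkyne. In the ylide, C2 is double-bonded to N5, which bears the formal positive charge, and N5 is singly bonded to C7, a methylene end that bears the formal negative charge. The alkyne has no formal charges, and C1 and C8 are joined by a triple bond. On the product side, C2-C1 forms between the vinyl-bearing carbon and the terminal alkyne carbon, and C7-C8 forms between the methylene end and the ethyl-bearing carbon. C2-N5 drops to a single bond, and C1-C8 drops to a double bond. No connection between two atoms is lost in the drawing. The product, `C=C[C@@H:2]1[CH:1]=[C:8](CC)[CH2:7][N:5]1C`, is a dihydropyrrole with no formal charges: a five-membered ring of C2, N5, C7, C8 and C1. C2 is a stereocentre with its configuration drawn, and C7 is a ring methylene.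

Electronic energies in the gas phase are used throughout; each reaction energy is taken between the separate, relaxed molecules of the two sides; the two levels differ in how the energy is computed, not in the structures: the geometries are those of B3LYP-D3(BJ)/def2-SVP. This step's reaction energy is -75.5 kcal/mol at M06-2X/def2-TZVP and -81.7 kcal/mol at ωB97M-V/def2-TZVP; the shift is -6.2 kcal/mol. Within the class, over 482 counted steps, the shift has a median of -5.5 kcal/mol, eight of ten from -6.7 kcal/mol to -4.3 kcal/mol; this step is among those counted and lies inside that span. With a further step of this class in hand, the reaction energy at ωB97M-V/def2-TZVP is estimated as the one at M06-2X/def2-TZVP less 5.5 kcal/mol; 1.2 kcal/mol is the margin, as far as that span reaches from the median; what the margin covers is the shift's spread among the counted steps, not the error of either level. On this step: -75.5 kcal/mol less 5.5 kcal/mol gives -81.0 kcal/mol; at ωB97M-V/def2-TZVP the calculation gives -81.7 kcal/mol, 0.7 kcal/mol away, inside the margin.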